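`N#C[C@@H:3]1[C:7](=O)[CH:8]=[C:1]1Br`

Let us put the molecule on the board and simply read it. The drawn ring has four members, all of them carbon. Going round it we meet C3, C7, C8 and C1. C3 carries the cyano group and one hydrogen. C7, its neighbour, is the carbonyl carbon with its oxygen. C8 carries one hydrogen and a double bond to C1. C1 carries the bromine and closes the ring back to C3. The cyano group therefore sits on a ring carbon that has the carbonyl carbon on one side and the bromine-bearing carbon on the other.

Now we write out the whole step, with those labels on the atoms: `N#C[C@@H:3]1[C:7](=O)[CH:8]=[C:1]1Br>>N#C/[CH:3]=[C:1](\Br)[CH:8]=[C:7]=O`. As drawn, from left to right, this step is an electrocyclic ring opening of a cyclobutenone to a vinylketene.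

We can read the changes off the two sides. C7-C3 breaks. C7-C8 rises to a double bond, and C7 now has double bonds to C8 and to oxygen. C1-C3 rises to a double bond. C8-C1 drops to a single bond. The cyano group stays on C3, the bromine stays on C1, and the ring is gone.

What would one expect from these structures alone? The forecaster reasoned that the cyano group should stabilise the partial charge or radical character developing at C3. It expected a barrier somewhat below that of an unsubstituted ring. The forecaster thought the bromine would help a little to delocalise the developing pi system. The forecaster judged the ketene an uncomfortable product and expected a step near balance in energy or mildly favourable. The transition state should then be central, with stretching and twisting partly done. The forecaster pictured bond breaking and conrotatory twisting as one event through a single saddle point.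

With all that on the board, we walk the path from the ring end to the open end. We need two conventions for the walk. For energies, unless something else is named, an energy here is an electronic energy at B3LYP-D3(BJ)/def2-SVP in the gas phase, and a barrier is counted from the minimum at the reactant end of the path. For bonds, bond orders are Wiberg bond orders in the IAO basis.

We keep our eye on C7-C3, the one bond that breaks. We take a spot near the ring end of the stretch and ask how far apart C7 and C3 stand there. At 4% of the stretch of the path in which the bonds change the electronic energy at B3LYP-D3(BJ)/def2-SVP in the gas phase is 6.5 kcal/mol above the minimum at the reactant end of the path, with C7-C3 at 1.69 Å (bond order 0.79).

Next we look for the top of the climb. Where does it lie? The transition state comes at 57% of the stretch of the path in which the bonds change. What does the breaking bond look like at that spot? At 57% of the stretch of the path in which the bonds change the electronic energy at B3LYP-D3(BJ)/def2-SVP in the gas phase is 16.1 kcal/mol above the minimum at the reactant end of the path, with C7-C3 at 2.13 Å (bond order 0.38).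

How high is the top, counted properly? The step has a barrier in electronic energy above the minimum at the reactant end of the path at B3LYP-D3(BJ)/def2-SVP in the gas phase that comes to 16.1 kcal/mol. Beside that stands a barrier in electronic energy above the minimum at the reactant end of the path at ωB97M-V/def2-TZVP//B3LYP-D3(BJ)/def2-SVP in the gas phase that comes to 20.5 kcal/mol. The blind forecast of 27.0 kcal/mol for the barrier in electronic energy above the minimum at the reactant end of the path at B3LYP-D3(BJ)/def2-SVP in the gas phase came out 10.9 kcal/mol too high.

And where does C7-C3 stand in its own change? C7-C3 is half changed at 52% of the stretch of the path in which the bonds change. Now the position of the transition state. The blind forecast that the transition state would be central holds: judged by how far the bond changes have come, the transition state is central. As for the course of the path, the forecast that the path would run in one stage holds: the path has a single stage.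

We go past the top and look once more at C7 and C3. At 99% of the stretch of the path in which the bonds change the electronic energy at B3LYP-D3(BJ)/def2-SVP in the gas phase is 6.3 kcal/mol above the minimum at the reactant end of the path, with C7-C3 at 2.49 Å (bond order 0.09). The point at 99% of that stretch is not the path's end: its energy stands 13.8 kcal/mol above the minimum at the product end of the path. The calculation gives a reaction energy of -7.5 kcal/mol in electronic energy between the minima at the two ends of the path at B3LYP-D3(BJ)/def2-SVP in the gas phase.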